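Reacting atoms as drawn in `[CH2:2]=[CH:8][CH:3]=[CH2:5].C[CH:4]=[S:9]>>C[C@@H:4]1[CH2:2][CH:8]=[CH:3][CH2:5][S:9]1`: C4 carries a methyl group and one hydrogen, S9 is terminal and double-bonded to C4, and the diene ends C2 and C5 are plain methylene groups.

The step drawn here, read from left to right, is a hetero-Diels-Alder reaction of a diene with a thiocarbonyl compound.

The diene `[CH2:2]=[CH:8][CH:3]=[CH2:5]` is the unsubstituted four-carbon chain C2, C8, C3, C5, with one hydrogen on each inner carbon. Its partner `C[CH:4]=[S:9]` is a thioaldehyde. Two bonds form: C2-C4 and C5-S9. C4-S9 drops to a single bond. C2-C8 and C3-C5 each drop to a single bond, and C8-C3 rises to a double bond. The product `C[C@@H:4]1[CH2:2][CH:8]=[CH:3][CH2:5][S:9]1` is a six-membered ring holding one sulfur atom, and C4 is now a stereocentre bearing methyl, hydrogen, C2 and S9.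

Both barriers are electronic energies in the gas phase, counted from the separated molecules, on geometries from B3LYP-D3(BJ)/def2-SVP.

This step's barrier is 13.7 kcal/mol at B3LYP/def2-SVP and 5.3 kcal/mol at B3LYP-D3(BJ)/def2-SVP: it moves by -8.4 kcal/mol.

The moves of 148 steps computed alike in its class have the median -12.4 kcal/mol; eight of ten of those steps lie between -14.7 kcal/mol and -9.6 kcal/mol: this step lies over the upper end of that span.

The barrier at B3LYP-D3(BJ)/def2-SVP of a next step computed alike is estimated by its barrier at B3LYP/def2-SVP with the class's median added, give or take 2.8 kcal/mol: eight of ten or more of the counted steps lay inside.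

If nothing is added, this step's barrier at B3LYP/def2-SVP is 8.4 kcal/mol off the one at B3LYP-D3(BJ)/def2-SVP; the median puts the sum at 1.3 kcal/mol, a distance of 4.0 kcal/mol: outside the allowance.

This step is one of the 148 steps counted.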